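The forecaster starts where we start at this board: it sees the two structures, the bonds that change, the level, the medium and what is asked. It sees no number of the calculation, so it has no energy, no length and no bond order to lean on. Here is the reaction as drawn: `C/[CH:2]=[N:5]\N.C[CH:6](O)[NH2:7]>>[H]/[N:7]=[C:6](\C)O.C[CH2:2][NH:5]N`. Partner A is `C[CH:6]([NH2:7])O`, which bears H6, H7, C6 and N7, and partner B is `C/[CH:2]=[N:5]\N`, which bears C2 and N5.

Let us read the drawing slowly. C6 carries a methyl group, a hydroxyl group, H6 and the nitrogen N7, and N7 carries H7. C2 carries a methyl group and is double-bonded to N5, and N5 carries a terminal amino group. H6 moves from C6 to C2, and H7 moves from N7 to N5. So H6-C2 and H7-N5 form, C6-H6 and N7-H7 break, C6-N7 rises to a double bond and C2-N5 drops to a single bond. Walking round the reacting atoms, we pass C6, H6, C2, N5, H7 and N7, a ring of six atoms at the transition state.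

What does the forecaster make of this? The forecaster reasoned that both hydrogens should move in one cyclic transfer. It thought that such a transfer should demand distortion of both molecules, and it expected the carbon-bound hydrogen to carry the burden of that. The forecaster judged that this demand should set the barrier. The forecaster reasoned that trading one carbon-nitrogen double bond for another should leave the step close to thermoneutral. With that balance the two transfers should be roughly symmetric, and the saddle should sit centrally between reactants and products. It pictured H7-N5 stretched somewhat beyond its final value, and it pictured N7-H7 elongated by a comparable amount.

Now we turn to the calculation. The convention for this board: unless something else is named, an energy here is an electronic energy at ωB97M-V/def2-TZVP on geometries from B3LYP-D3(BJ)/def2-SVP in the gas phase, and a barrier is counted from the separated molecules. For the step from end to end we write a reaction energy in electronic energy between the separate, relaxed molecules of the two sides at ωB97M-V/def2-TZVP//B3LYP-D3(BJ)/def2-SVP in the gas phase that comes to -5.5 kcal/mol. At this level the step is more downhill than the forecaster's guess of close to thermoneutral.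

Next we ask what it costs to bring the two molecules into their saddle-point shapes, and here the electronic distortion energy of partner B at B3LYP-D3(BJ)/def2-SVP in the gas phase, 16.8 kcal/mol, is smaller than that of partner A, 50.0 kcal/mol. With the interaction entered, the 50.0 kcal/mol of electronic energy to distort partner A, the 16.8 kcal/mol of electronic energy to distort partner B and the electronic interaction energy of -35.7 kcal/mol between them add up to the barrier of 31.1 kcal/mol in electronic energy above the separated molecules at B3LYP-D3(BJ)/def2-SVP in the gas phase. Now we come to the climb itself: with the saddle point and the minima on both sides kept as optimised at B3LYP-D3(BJ)/def2-SVP, the barrier in electronic energy above the separated molecules in the gas phase comes to 31.1 kcal/mol at B3LYP-D3(BJ)/def2-SVP, 41.4 kcal/mol at M06-2X/def2-TZVP and 41.7 kcal/mol at ωB97M-V/def2-TZVP. The blind forecast of 38.0 kcal/mol for the barrier in electronic energy above the separated molecules at ωB97M-V/def2-TZVP//B3LYP-D3(BJ)/def2-SVP in the gas phase was 3.7 kcal/mol too low.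

The saddle point carries a single imaginary frequency of 1226i cm-1. One more convention goes on the board: by bond order is meant the Wiberg bond order in the IAO basis, by charge the IAO charge, at B3LYP-D3(BJ)/def2-SVP.

Take H7 and its new partner. At N5 we write H7-N5 at 1.02 Å at the product end of the path and H7-N5 at 1.41 Å at the transition state. The forecast of 1.32 Å for H7-N5 was 0.09 Å too short, which counts as a hit. Then the atom that H7 leaves: at N7 we write N7-H7 at 1.03 Å at the reactant end of the path and N7-H7 at 1.18 Å at the transition state. The forecast of 1.27 Å for N7-H7 was 0.09 Å too long, which counts as a hit.

The other hydrogen travels between two carbons. At C6 the calculation has C6-H6 at 1.11 Å at the reactant end of the path and C6-H6 at 1.50 Å at the transition state. At C2 we add H6-C2 at 1.28 Å and H6-C2 at 1.12 Å at the product end of the path.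

Bond orders let us put the same atoms on one scale. Among the new bonds, the bond order of H7-N5 at the transition state, 0.35, is smaller than that of H6-C2, 0.57. Among the old ones, the bond order of N7-H7 at the transition state, 0.57, is larger than that of C6-H6, 0.34. Between the heavy atoms the saddle point has a bond order of 1.32 for C6-N7 at the transition state and a bond order of 1.30 for C2-N5. Charge moves across the ring as well: partner A has given up 0.22 e of charge at the transition state, and partner B has taken up 0.22 e of charge at the transition state.

How far has each bond come? On the path of H6, C6-H6 has made 63% of its change in bond order at the transition state, and H6-C2 has made 61% of its change in bond order. On the path of H7, N7-H7 has made 36% of its change in bond order, and H7-N5 has made 35% of its change in bond order. So the two transfers are less symmetric than the forecaster guessed, with H6 further along than H7. On average the four forming and breaking bonds stand at 49% of their change in bond order. The blind forecast that the transition state would be central holds: the saddle point is central.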